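The bonds that have to be made and broken can be read from the labelled drawing alone: `COC[C@@:6]1(C)[C:2](=O)[CH:1]=[C:7]1C>>COC/[C:6](C)=[C:7](\C)[CH:1]=[C:2]=O`. Take the left side. The reactant holds a four-membered ring. Its members are C1, C2, C6 and C7. C2 carries the carbonyl oxygen, C6 carries a methyl group and a methoxymethyl group, C7 carries a methyl group, and C1 carries the one ring hydrogen. C1 and C7 share the ring's double bond. On the right side the ring is gone, and C2 stands doubly bonded to both C1 and the oxygen.

What has to change? C2-C6 breaks. It is the one bond that breaks, and the drawing shows no new link between atoms that were unconnected. C2-C1 rises to a double bond, C7-C6 rises to a double bond, and C1-C7 drops to a single bond. That is the whole list of changes as drawn. The step drawn here, read from left to right, is an electrocyclic ring opening of a cyclobutenone to a vinylketene.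

A drawing of the two ends says nothing about the way between them, and a careful reader asks what has to be known. Does the path run through one stage or several? Where on the path does the transition state stand? How far has C2-C6 gone there, and how high is the barrier? What remains of C2-C6 beyond that place?

Each of these needs a defined measure before any answer means anything. The level is B3LYP-D3(BJ)/def2-SVP in the gas phase and the energies are given in electronic energy, unless something else is named; a barrier is counted from the minimum at the reactant end of the path. By bond order is meant the Wiberg bond order in the IAO basis.

Start with the count of stages. The path has a single stage.

The bond to keep an eye on is C2-C6, the one that breaks. At which place on the path does it reach the middle of its change? C2-C6 reaches half of its change at 51% of the stretch of the path in which the bonds change. And where does the saddle point stand on the same stretch? The transition state lies at 58% of that stretch, and judged by how far the bond changes have come, the transition state is late.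

A position alone gives neither a distance nor a height. What does the molecule look like at the saddle point? Look at the distance between C2 and C6 and at the bond order that remains between them. 58% into the stretch of the path in which the bonds change, the electronic energy at B3LYP-D3(BJ)/def2-SVP in the gas phase stands at 27.9 kcal/mol above the minimum at the reactant end of the path; C2-C6 is 2.15 Å long (bond order 0.38). The step has a barrier in electronic energy above the minimum at the reactant end of the path at B3LYP-D3(BJ)/def2-SVP in the gas phase that comes to 27.9 kcal/mol. Beside it stands a barrier in electronic energy above the minimum at the reactant end of the path at ωB97M-V/def2-TZVP//B3LYP-D3(BJ)/def2-SVP in the gas phase that comes to 31.8 kcal/mol.

The top of the path leaves the other side unchecked. What is left of C2-C6 on the product side of the saddle point? The things to look at are again that distance and that bond order, with the energy beside them. 96% into the stretch of the path in which the bonds change, the electronic energy at B3LYP-D3(BJ)/def2-SVP in the gas phase stands at 19.9 kcal/mol above the minimum at the reactant end of the path; C2-C6 is 2.53 Å long (bond order 0.11). The point at 96% of that stretch is not the path's end: its energy stands 16.8 kcal/mol above the minimum at the product end of the path. The calculation finds a reaction energy of 3.1 kcal/mol in electronic energy between the minima at the two ends of the path at B3LYP-D3(BJ)/def2-SVP in the gas phase.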